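Which bonds change, and between which labelled atoms, in the reaction `COC(OC)/[CH:2]=[CH:9]/[O:7][CH2:4][C:8]#[CH:6]>>COC(OC)[C@@H:2]([CH:6]=[C:8]=[CH2:4])[CH:9]=[O:7]`?

C2 carries a dimethoxymethyl group and one hydrogen, and a double bond joins it to C9. C9 bears one hydrogen and the ether oxygen O7, and as drawn the dimethoxymethyl group and O7 stand trans across that double bond. O7 links C9 to C4, a methylene carbon. C4 stands on C8, one end of a carbon-carbon triple bond whose other end, C6, carries the terminal hydrogen. The reactant is an open chain of six reacting atoms, C2, C9, O7, C4, C8 and C6, with the double bond at one end and the triple bond at the other. The dimethoxymethyl group stands on C2, outside that chain.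

The step drawn here, read from left to right, is a propargyl Claisen-type [3,3]-sigmatropic rearrangement to an allene.

The two ends of the chain meet: the new bond C2-C6 forms. O7-C4 breaks. C9-O7 rises to a double bond and C2-C9 drops to a single bond. C4-C8 rises to a double bond and C8-C6 drops to a double bond. At the saddle point the reacting atoms form a ring of six atoms.

New in the product is an aldehyde group at C9, with O7 as its carbonyl oxygen, and an allene unit in which C8 stands between two double bonds and C4 is a terminal methylene. C2 is now a stereocentre, drawn with one defined configuration, and bears hydrogen, the dimethoxymethyl group, C9 and C6.

Counted from the reactant at its lowest located minimum; in this class one molecule passes through the saddle point; all at B3LYP-D3(BJ)/def2-SVP in the gas phase, the geometries and harmonic frequencies too. Vibrations keep half a quantum each even at absolute zero: the zero-point energy; its change on the way to the saddle point goes into the barrier. 25.5 kcal/mol in electronic energy, 23.9 kcal/mol with zero-point energy: a correction of -1.6 kcal/mol. 177 reactions of the class are counted: their median correction is -1.8 kcal/mol, and four of five run from -2.0 kcal/mol to -1.1 kcal/mol. A margin of 0.7 kcal/mol around the electronic barrier less 1.8 kcal/mol took in at least four in five of these reactions: keep it for a further reaction. For this reaction the median correction gives 23.7 kcal/mol, the computed barrier 23.9 kcal/mol: a gap of 0.2 kcal/mol, inside the margin.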